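`C[Si](C)(C)C[C@H:1]1[C:7](=O)[CH:8]=[C:3]1C(F)(F)F`

The ring carbon C1 carries a hydrogen and a trimethylsilylmethyl group, and it is bonded to the carbonyl carbon C7 on one side and to C3 on the other. C3 carries a trifluoromethyl group and is joined by a double bond to C8, which bears a hydrogen and is bonded to C7. The carbonyl group is part of a four-membered ring.

The step as drawn is `C[Si](C)(C)C[C@H:1]1[C:7](=O)[CH:8]=[C:3]1C(F)(F)F>>C[Si](C)(C)C/[CH:1]=[C:3](\C(F)(F)F)[CH:8]=[C:7]=O`. C7-C1 breaks, C7-C8 rises to a double bond, C3-C1 rises to a double bond and C8-C3 drops to a single bond. The step drawn here, read from left to right, is an electrocyclic ring opening of a cyclobutenone to a vinylketene.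

The saddle point and the minima on both sides were optimised at B3LYP-D3(BJ)/def2-SVP in gas phase, and every other level here is a single point on those geometries. How high is the barrier at the level of the geometry, and what energy separates the two sides? How far does each number differ at the other levels?

Barriers are counted from the reactant at its lowest located minimum; unless something else is named they are given in electronic energy, in the gas phase, at B3LYP-D3(BJ)/def2-SVP. The saddle point stands at a 22.9 kcal/mol barrier in electronic energy above the reactant at its lowest located minimum at B3LYP-D3(BJ)/def2-SVP in the gas phase. The step carries a reaction energy in electronic energy between the separate, relaxed molecules of the two sides at B3LYP-D3(BJ)/def2-SVP in the gas phase that comes to -5.9 kcal/mol.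

What does B3LYP/def2-SVP give for this saddle point? On those geometries the calculation yields a 24.4 kcal/mol barrier in electronic energy above the reactant at its lowest located minimum at B3LYP/def2-SVP//B3LYP-D3(BJ)/def2-SVP in the gas phase. For the two sides, the calculation has a reaction energy in electronic energy between the separate, relaxed molecules of the two sides at B3LYP/def2-SVP//B3LYP-D3(BJ)/def2-SVP in the gas phase that comes to -5.4 kcal/mol. In electronic energy in the gas phase, the change from B3LYP-D3(BJ)/def2-SVP to B3LYP/def2-SVP//B3LYP-D3(BJ)/def2-SVP raises the barrier, counted from the reactant at its lowest located minimum, by 1.5 kcal/mol.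

Now the basis set changes: what comes from B3LYP-D3(BJ)/def2-TZVP? Here the ring opening has a 22.1 kcal/mol barrier in electronic energy above the reactant at its lowest located minimum at B3LYP-D3(BJ)/def2-TZVP//B3LYP-D3(BJ)/def2-SVP in the gas phase. The two sides are separated by a reaction energy in electronic energy between the separate, relaxed molecules of the two sides at B3LYP-D3(BJ)/def2-TZVP//B3LYP-D3(BJ)/def2-SVP in the gas phase that comes to -7.6 kcal/mol. In electronic energy in the gas phase, the change from B3LYP-D3(BJ)/def2-SVP to B3LYP-D3(BJ)/def2-TZVP//B3LYP-D3(BJ)/def2-SVP moves the barrier, counted from the reactant at its lowest located minimum, by 0.8 kcal/mol, which counts as about the same.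

Two levels with another functional remain, one basis set after the other. What does M06-2X/6-31G(d) give? The saddle point now stands at a 26.6 kcal/mol barrier in electronic energy above the reactant at its lowest located minimum at M06-2X/6-31G(d)//B3LYP-D3(BJ)/def2-SVP in the gas phase. The step carries a reaction energy in electronic energy between the separate, relaxed molecules of the two sides at M06-2X/6-31G(d)//B3LYP-D3(BJ)/def2-SVP in the gas phase that comes to -3.6 kcal/mol. In electronic energy in the gas phase, the change from B3LYP-D3(BJ)/def2-SVP to M06-2X/6-31G(d)//B3LYP-D3(BJ)/def2-SVP raises the barrier, counted from the reactant at its lowest located minimum, by 3.7 kcal/mol.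

And M06-2X/6-311+G(d,p)? On the same geometries the calculation yields a 25.7 kcal/mol barrier in electronic energy above the reactant at its lowest located minimum at M06-2X/6-311+G(d,p)//B3LYP-D3(BJ)/def2-SVP in the gas phase. For the two sides, the calculation has a reaction energy in electronic energy between the separate, relaxed molecules of the two sides at M06-2X/6-311+G(d,p)//B3LYP-D3(BJ)/def2-SVP in the gas phase that comes to -5.3 kcal/mol. In electronic energy in the gas phase, the change from B3LYP-D3(BJ)/def2-SVP to M06-2X/6-311+G(d,p)//B3LYP-D3(BJ)/def2-SVP raises the barrier, counted from the reactant at its lowest located minimum, by 2.8 kcal/mol.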